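`C[C:6]#[N+:9][O-:5].COC(=O)[C:7](SC)=[CH2:8]`

Five atoms carry every change in this step: O5, N9 and C6 of `C[C:6]#[N+:9][O-:5]`, and C7 and C8 of `COC(=O)[C:7](SC)=[CH2:8]`. At the saddle point these reacting atoms make up a ring of five, with the ester carbonyl group s-trans to the C7-C8 double bond.

What do the drawn structures say has to happen? O5 bears the negative formal charge and N9 the positive one. C8 is the methylene end of the alkene; C7 holds the methylthio group and the ester group. C6-C8 forms and O5-C7 forms. C6-N9 drops from a triple to a double bond, and C8-C7 drops to a single bond. The result is `COC(=O)[C@:7]1(SC)[O:5][N:9]=[C:6](C)[CH2:8]1`, in which C7 is a stereocentre bound to O5, C8, sulfur and the ester carbon.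

What has to be fixed before any height is quoted? The convention comes ahead of the number: the level is B3LYP-D3(BJ)/def2-SVP in the gas phase and the energies are given in electronic energy, unless something else is named; a barrier is counted from the separated molecules. The saddle point and the minima on both sides were optimised at that level; the other two levels are single points on those structures.

How high is the saddle point at the level that found the geometries? The answer of the calculation is a barrier in electronic energy above the separated molecules at B3LYP-D3(BJ)/def2-SVP in the gas phase that comes to 2.6 kcal/mol.

What does the same name without its correction term give? Here the single points yield a barrier in electronic energy above the separated molecules at B3LYP/def2-SVP//B3LYP-D3(BJ)/def2-SVP in the gas phase that comes to 10.1 kcal/mol.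

And what comes from the third level? It returns a barrier in electronic energy above the separated molecules at PBE0-D3(BJ)/def2-TZVP//B3LYP-D3(BJ)/def2-SVP in the gas phase that comes to 5.8 kcal/mol.

A sceptic then asks where the step ends. At the geometry's own level the calculation finds a reaction energy of -42.6 kcal/mol in electronic energy between the separate, relaxed molecules of the two sides at B3LYP-D3(BJ)/def2-SVP in the gas phase. The second level has a reaction energy of -35.9 kcal/mol in electronic energy between the separate, relaxed molecules of the two sides at B3LYP/def2-SVP//B3LYP-D3(BJ)/def2-SVP in the gas phase. From the third comes a reaction energy of -46.2 kcal/mol in electronic energy between the separate, relaxed molecules of the two sides at PBE0-D3(BJ)/def2-TZVP//B3LYP-D3(BJ)/def2-SVP in the gas phase.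

By how much does each barrier differ from the one quoted at the start? For the second level, set against B3LYP-D3(BJ)/def2-SVP, B3LYP/def2-SVP//B3LYP-D3(BJ)/def2-SVP raises the barrier, counted from the separated molecules, by 7.4 kcal/mol, both in electronic energy in the gas phase. For the third, set against B3LYP-D3(BJ)/def2-SVP, PBE0-D3(BJ)/def2-TZVP//B3LYP-D3(BJ)/def2-SVP raises the barrier, counted from the separated molecules, by 3.2 kcal/mol, both in electronic energy in the gas phase.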